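What does exchanging the group on the sulfonyl sulfur, methyl for 4-chlorophenyl, do to the barrier and the transition state of this step: `C[CH:2]=[N+:7]=[N-:5].CS(=O)(=O)[C:9]#[N:8]>>CS(=O)(=O)[C:9]1=[N:8][N:5]=[N:7][C@@H:2]1C`?

Both reactions keep the diazo partner, `C[CH:2]=[N+:7]=[N-:5]`, and both keep the cyano group on a sulfonyl sulfur. In each, the diazo carbon C2 bonds to C9 and N5 bonds to N8, so two bonds form, C2-C9 and N5-N8. C2-N7 drops to a single bond, C9-N8 drops to a double bond, and the atoms C2, N7, N5, N8 and C9 end up in a five-membered ring. The one difference lies in the partner, `CS(=O)(=O)C#N` in one reaction and `N#CS(=O)(=O)c1ccc(Cl)cc1` in the other.

The varied group is bonded to sulfur, and sulfur is bonded to C9, an atom that gains a bond to C2. The change is thus further off than a neighbour of a reacting atom: sulfur stands between it and the nearest one. How much does a change at that distance do to the barrier? Does it touch C2-C9, the new bond at the carbon beside sulfur? Does it reach N5-N8, at the other end of the cyano group? Does the balance between the two new bonds shift, and does the energy of the whole step shift with it?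

The level is ωB97M-V/def2-TZVP//B3LYP-D3(BJ)/def2-SVP in the gas phase and the energies are given in electronic energy, unless something else is named; a barrier is counted from the separated molecules. In the calculation, going from the methyl member to the 4-chlorophenyl member raises the barrier in electronic energy above the separated molecules at ωB97M-V/def2-TZVP//B3LYP-D3(BJ)/def2-SVP in the gas phase by 1.3 kcal/mol, from 2.1 kcal/mol to 3.4 kcal/mol.

By bond order is meant the Wiberg bond order in the IAO basis, by charge the IAO charge, at B3LYP-D3(BJ)/def2-SVP. Now the two new bonds, C2-C9 and then N5-N8. The computed geometries show lengths of 2.04 Å for C2-C9 and 2.59 Å for N5-N8 at the transition state of the methyl member, and lengths of 2.03 Å for C2-C9 and 2.56 Å for N5-N8 at the transition state of the 4-chlorophenyl member. Set side by side, the two members are about the same in the C2-C9 distance, the charge on C2, the charge on N5, the charge on C9 and the charge on N8, all at the transition state.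

How far has each bond come within its own reaction? At the transition state of the methyl member, N5-N8 is less advanced than C2-C9. In the other reaction, at the transition state of the 4-chlorophenyl member, C2-C9 is further along than N5-N8.

Where on the path do the two saddle points lie? The transition state is early in both members.

Where does the step end, once the ring has closed? The reaction energy in electronic energy between the separate, relaxed molecules of the two sides at ωB97M-V/def2-TZVP//B3LYP-D3(BJ)/def2-SVP in the gas phase for the methyl member, -28.6 kcal/mol, and that for the 4-chlorophenyl member, -27.6 kcal/mol, are about the same.

The closing comparison returns to the barrier: the barrier in electronic energy above the separated molecules at B3LYP-D3(BJ)/def2-SVP in the gas phase for the methyl member, -4.8 kcal/mol, is lower than that for the 4-chlorophenyl member, -3.4 kcal/mol.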